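Trust the drawing and nothing beyond it. At the reactant end of the path, all bonds stand as on the left of `C[N@H+:8](CC#N)[BH3-:5].C[CH:6]=[O:2]>>C[N:8](CC#N)[BH2:5].C[CH2:6][OH:2]`. The step drawn here, read from left to right, is a transfer of two hydrogens from an amine borane to a carbonyl group.

What exactly stands on the left? In `C[N@H+:8](CC#N)[BH3-:5]`, N8 holds four groups: a methyl group, a methylene arm ending in the cyano group, the hydrogen H8 and the boron atom B5. N8 bears a formal positive charge and B5 a formal negative one. B5 carries three hydrogens, of which H5 is the one that moves. In `C[CH:6]=[O:2]`, C6 is the carbonyl carbon, double-bonded to O2, with a methyl group and one hydrogen of its own.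

And on the right? In `C[N:8](CC#N)[BH2:5]`, H8 is gone from N8 and H5 is gone from B5, and neither atom bears a formal charge. In `C[CH2:6][OH:2]`, the former H5 sits on C6 and the former H8 sits on O2. Count the changes from the two sides: H5-C6 forms, H8-O2 forms, H8-N8 breaks, B5-H5 breaks, and C6-O2 drops to a single bond. Two named hydrogens cross between the molecules, H5 from boron to carbon and H8 from nitrogen to oxygen. That much can be read off the structures; an energy cannot.

A sceptic fixes the terms before accepting any figure. Here the level is B3LYP-D3(BJ)/def2-SVP in the gas phase, the energies are given in electronic energy and a barrier is counted from the complex of the two partners, unless something else is named. Also, by bond order is meant the Wiberg bond order in the IAO basis.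

Where on the path does the transition state lie? The transition state comes at 42% of the stretch of the path in which the bonds change.

How far have the bond changes come there? Judged by how far the bond changes have come at the transition state, 38% on average (under 40% early, over 60% late), the transition state is early; the per cent of the stretch says where it lies on the way, which is another measure.

At that saddle point, how far does H8 stand from N8 and O2, how far does H5 stand from B5 and C6, and at what energy? 42% into the stretch of the path in which the bonds change, the electronic energy at B3LYP-D3(BJ)/def2-SVP in the gas phase stands at 12.6 kcal/mol above the complex of the two partners; H8-O2 is 1.33 Å long (bond order 0.32), H5-C6 is 1.41 Å long (0.41), H8-N8 is 1.16 Å long (0.55), B5-H5 is 1.36 Å long (0.53).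

How high is the barrier, then, at each of two levels? The climb comes out as a barrier that comes to 12.6 kcal/mol in electronic energy above the complex of the two partners at B3LYP-D3(BJ)/def2-SVP in the gas phase, and beside it stands a barrier that comes to 16.3 kcal/mol in electronic energy above the complex of the two partners at ωB97M-V/def2-TZVP//B3LYP-D3(BJ)/def2-SVP in the gas phase.

What has become of the former H8 on O2 and of the former H5 on C6 toward the close of the stretch? 98% into the stretch of the path in which the bonds change, the electronic energy at B3LYP-D3(BJ)/def2-SVP in the gas phase stands at 8.9 kcal/mol below the complex of the two partners; H8-O2 is 0.97 Å long (bond order 0.82), H5-C6 is 1.11 Å long (0.88), H8-N8 is 1.92 Å long (0.05), B5-H5 is 1.99 Å long (0.06).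

At 98% of that stretch the path is not yet at its end: the energy there lies 7.0 kcal/mol above the minimum at the product end of the path. The calculation gives a reaction energy that comes to -15.9 kcal/mol in electronic energy between the minima at the two ends of the path at B3LYP-D3(BJ)/def2-SVP in the gas phase.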